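Bonds to make and break in `C[Si](C)(C)OC[C:9]#[CH:4].C[S:1][OH:5]>>C[Si](C)(C)OC/[CH:9]=[CH:4]/[S@@:1](C)=[O:5]`: C9-H5 and C4-S1 form, O5-H5 breaks. The step drawn here, read from left to right, is a syn addition of a sulfenic acid to an alkyne over five centres, giving the vinyl sulfoxide. The alkyne partner `[CH:4]#[C:9]CO[Si](C)(C)C` is the trimethylsilyl ether of propargyl alcohol: a terminal triple bond joins C9 and C4, C4 carries its own hydrogen, and C9 carries a methylene group whose oxygen bears the silyl group. The other molecule, `C[S:1][OH:5]`, is methanesulfenic acid: S1 carries a methyl group and O5, and O5 carries H5. The acid delivers S1 to the terminal carbon C4 and H5 to the internal carbon C9. New in the product `C[S@@:1](=[O:5])/[CH:4]=[CH:9]/CO[Si](C)(C)C`: C9 bears the former H5, C4 bears S1, and C9-C4, drawn triple in the alkyne, is drawn double. S1 is now a sulfoxide sulfur, with O5 doubly bonded to it beside its methyl group and C4, and it is a stereocentre as drawn. S1 and the methylene group stand trans across the new double bond. Electronic energies in the gas phase, barriers from the separated molecules; both levels on geometries from B3LYP-D3(BJ)/def2-SVP. The barrier of this step: 12.5 kcal/mol at B3LYP/def2-SVP; 6.3 kcal/mol at B3LYP-D3(BJ)/def2-SVP; the move, -6.2 kcal/mol. That move has a median of -6.4 kcal/mol in its class (338 steps computed alike) and runs from -9.1 kcal/mol to -5.1 kcal/mol in eight of ten: this step lies inside that span. Take the barrier at B3LYP/def2-SVP of a next step computed alike and add the median of its class; the barrier at B3LYP-D3(BJ)/def2-SVP should lie within 2.7 kcal/mol of that: in eight of ten cases or more a counted step stayed within the allowance. If nothing is added, this step's barrier at B3LYP/def2-SVP is 6.2 kcal/mol off the one at B3LYP-D3(BJ)/def2-SVP; adding the median gives 6.1 kcal/mol and leaves 0.2 kcal/mol: within the allowance. This step is itself among the 338 steps counted.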